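`C=C/[CH:8]=[CH:6]\[CH:4]=[CH:1]/[CH2:3]c1cccc([N+](=O)[O-])c1>>C=C[CH2:8]/[CH:6]=[CH:4]\[CH:1]=[CH:3]\c1cccc([N+](=O)[O-])c1`

`C=C/[CH:8]=[CH:6]\[CH:4]=[CH:1]/[CH2:3]C1CCC1>>C=C[CH2:8]/[CH:6]=[CH:4]\[CH:1]=[CH:3]\C1CCC1`

The two reactions shown share their class: either one, taken from left to right as drawn, is a [1,5]-sigmatropic hydrogen shift.

One swap separates the two: the 3-nitrophenyl member has a 3-nitrophenyl ring on C3 where the cyclobutyl member has a cyclobutyl ring. Everything about the bonds that change is common to both, so I note it once.

Left-hand side: an open seven-carbon chain with double bonds at C1-C4 and C6-C8. C3 is a methylene carbon, holding H3, the ring group and C1. C8 carries one hydrogen of its own and the vinyl end of the chain.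

Right-hand side: C8 is now the methylene carbon and holds the former H3, while C3 keeps one hydrogen and the ring group.

Bonds: H3-C8 forms and H3-C3 breaks. C3-C1 rises to a double bond, and so does C4-C6. C1-C4 drops to a single bond, and so does C6-C8.

Where the changed group sits: directly on C3, on both sides, and C3 is an atom whose bonds change. C1 is the next atom along from the group's point of attachment, with C4, C6 and C8 beyond it, away from the group. Each ring joins C3 through one ring carbon. In the 3-nitrophenyl member, the nitro group stands on the ring at the meta position, off the atoms whose bonds change.

Two reaction energies within 1.0 kcal/mol of each other are too close to call; otherwise the more negative one is named as the lower; either member's reaction energy is a difference between the reactant and the product, each at its lowest located minimum: right-hand side less left-hand side; neither the level nor the medium changes: each number is a reaction energy at B3LYP-D3(BJ)/def2-SVP in the gas phase; reactants and products keep the structures optimised at B3LYP-D3(BJ)/def2-SVP, where their harmonic frequencies are computed as well; in the zero-point-corrected energy each molecule's electronic energy is raised by the zero-point energy of its harmonic vibrations.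

The 3-nitrophenyl member's reaction energy in electronic energy amounts to 0.9 kcal/mol, the cyclobutyl member's to 4.9 kcal/mol, so that the 3-nitrophenyl member lies 4.0 kcal/mol lower.

In the zero-point-corrected energy the 3-nitrophenyl member shows a reaction energy of 0.7 kcal/mol, the cyclobutyl member one of 4.4 kcal/mol; the two differ by 3.7 kcal/mol, with the 3-nitrophenyl member the lower.

The difference, the cyclobutyl member's reaction energy less the 3-nitrophenyl member's, is itself a reaction energy: that of a formal exchange, the cyclobutyl member's reaction run forwards and the 3-nitrophenyl member's run backwards.

As the kind of energy changes, the 3-nitrophenyl member's reaction energy shifts by -0.2 kcal/mol, the cyclobutyl member's by -0.5 kcal/mol; the difference was +4.0 kcal/mol and becomes +3.7 kcal/mol: a change of 0.3 kcal/mol.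

From 137 reactions of this class 206 pairs were formed and counted: by size, reaction energies shift by 0.2 kcal/mol in the median and differences change by 0.1 kcal/mol; eight in ten differences change by no more than 0.2 kcal/mol; for the 120 pairs that can be ranked in electronic energy, the ranking in the zero-point-corrected energy is the same in 112, reversed in none and too close to call in 8; this pair is one of the pairs counted for the class.

On a further pair from this class, the difference in electronic energy is kept as the estimate in the zero-point-corrected energy, with 0.2 kcal/mol either way covering eight cases out of ten; in 112 of the 120 ranked pairs the lower member stays the same; a difference changes by 0.1 kcal/mol in the median, a reaction energy on its own shifts by 0.2 kcal/mol: at least twice as much; what is measured is the change of the kind of energy, not the error of the harmonic treatment.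

The rule, applied to this pair, misses by 0.3 kcal/mol, outside the 0.2 kcal/mol allowed; the 3-nitrophenyl member stays the lower member, in electronic energy and in the zero-point-corrected energy.

How often such an estimate holds was counted on some computed cases of the class; for further cases it may hold less often.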